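What can be read off the drawings before any number is admitted? Take the methoxy member, `CO[C@@H]1[C@@H]([N+](=O)[O-])[C@@H:5]2[C:3](=O)[O:9][C@H:1]1[CH:4]=[CH:2]2`, and the ethyl member, `CC[C@H]1[C@H]([N+](=O)[O-])[C@H:5]2[C:3](=O)[O:9][C@@H:1]1[CH:4]=[CH:2]2`. In each, C1 carries O9 and C5 carries C3, and these atoms all belong to the lactone bridge. The varied group sits on neither C1 nor C5: it stands on the ring carbon next to C1. A nitro group stands on the ring carbon next to C5 in both members. The step as drawn is `CO[C@@H]1[C@@H]([N+](=O)[O-])[C@@H:5]2[C:3](=O)[O:9][C@H:1]1[CH:4]=[CH:2]2>>O=[C:3]=[O:9].CO[C@@H]1[C@@H]([N+](=O)[O-])[CH:5]=[CH:2][CH:4]=[CH:1]1`. C5-C3 and C1-O9 break and carbon dioxide leaves. C5-C2, C4-C1 and C3-O9 rise to double bonds, and C2-C4 drops to a single bond.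

What could be foreseen from this alone? The forecaster reasoned that the group would act by induction. It expected some positive character at C1 in the transition state. It thought the methoxy group would pull against that charge through its oxygen. It expected the ethyl group to help slightly. The forecaster concluded that the ethyl member would have the lower barrier, and that the gap would be small.

What follows is electronic energy at ωB97M-V/def2-TZVP on geometries from B3LYP-D3(BJ)/def2-SVP in the gas phase, with each barrier counted from the reactant at its lowest located minimum, wherever nothing else is named. The blind forecast that the ethyl member would have the lower barrier holds: the barrier in electronic energy above the reactant at its lowest located minimum at ωB97M-V/def2-TZVP//B3LYP-D3(BJ)/def2-SVP in the gas phase for the methoxy member, 40.5 kcal/mol, is higher than that for the ethyl member, 38.0 kcal/mol. As for the size of the gap, the blind forecast of 1.2 kcal/mol for the gap by which the ethyl member would lie below the other, both barriers taken in electronic energy above the reactant at its lowest located minimum at ωB97M-V/def2-TZVP//B3LYP-D3(BJ)/def2-SVP in the gas phase, came out 1.3 kcal/mol too small, which counts as a hit. With methoxy in place of ethyl on the carbon beside C1, the barrier in electronic energy above the reactant at its lowest located minimum at ωB97M-V/def2-TZVP//B3LYP-D3(BJ)/def2-SVP in the gas phase of the methoxy member lies 2.5 kcal/mol above that of the ethyl member.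

Where in the transition state should a sceptic look? The varied group stands beside C1. How long is C1-O9 at the saddle point? In the calculation, C1-O9 at the transition state of the ethyl member, 2.20 Å, is longer than that bond at the transition state of the methoxy member, 2.15 Å. And what of C5-C3, at the end nearer the nitro group? Here C5-C3 at the transition state of the methoxy member, 1.84 Å, is longer than that bond at the transition state of the ethyl member, 1.80 Å.

A distance is one measure, and bond order is another: bond orders are Wiberg bond orders in the IAO basis, at B3LYP-D3(BJ)/def2-SVP. How much of the change has been made by the saddle point? The mean share of their change in bond order that the two breaking bonds have made at the transition state of the ethyl member, 55%, and that at the transition state of the methoxy member, 56%, are about the same. Which bond has moved on in each member? C1-O9 is further along than C5-C3 at the transition state of the ethyl member, and at the transition state of the methoxy member, C1-O9 is further along than C5-C3. How evenly do the two bonds change? The ethyl member shows a synchronicity of 0.69 at the transition state of the ethyl member, and the methoxy member has a synchronicity of 0.74 at the transition state of the methoxy member. Where does the saddle point stand on the path? The transition state is central in both members.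

Where does the step end? The reaction energy in electronic energy between the separate, relaxed molecules of the two sides at ωB97M-V/def2-TZVP//B3LYP-D3(BJ)/def2-SVP in the gas phase for the methoxy member, -3.2 kcal/mol, is lower than that for the ethyl member, -1.5 kcal/mol. One question remains: what do the barriers come to with the method that supplied the geometries? There, the barrier in electronic energy above the reactant at its lowest located minimum at B3LYP-D3(BJ)/def2-SVP in the gas phase for the ethyl member, 31.0 kcal/mol, is lower than that for the methoxy member, 32.8 kcal/mol.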